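Which bonds change in `F[Si:4](F)(F)[CH2:9]/[CH:7]=[CH:3]/Cl>>F[Si:4](F)(F)[C@H:3](Cl)[CH:7]=[CH2:9]`, and what stands at the reacting atoms?

The bond Si4-C3 has to be made and the bond Si4-C9 has to be broken. The step drawn here, read from left to right, is a 1,3-silyl shift of an allylsilane.

The reactant is an open chain of three carbons, C9, C7 and C3, with silicon at one end of it. Si4 carries three fluorines and, as its fourth substituent, the methylene carbon C9. C9 bears two hydrogens and is joined by a single bond to C7. C7 bears one hydrogen and is joined by a double bond to C3. C3 bears one hydrogen and one chlorine. The double bond is drawn trans: C9 on C7 and the chlorine on C3 stand on opposite sides of it. Reactant and product are single neutral molecules of the same composition, and no atom in either carries a formal charge.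

Si4-C9 breaks and Si4-C3 forms in the same step. Two further bonds change along the chain: C9-C7 rises to a double bond, and C7-C3 drops to a single bond. C7 stands between C9 and C3 on both sides of the arrow and keeps its one hydrogen. The chlorine and the three fluorines remain on their atoms, and no bond to any of them changes. Si4 has four bonds as drawn on both sides, three to fluorine and one to carbon.

In the product, C9 is a terminal methylene on the new double bond, and C3 is a stereocentre, drawn as one configuration, with silicon, chlorine, hydrogen and C7 on it.

B3LYP-D3(BJ)/def2-SVP, gas phase, for energies, geometries and harmonic frequencies alike; in this class one molecule passes through the saddle point, and both barriers count from the reactant at its lowest located minimum. The energy that vibrations keep at absolute zero, the zero-point energy, differs between starting point and saddle point: that difference is added. This reaction's barrier: 50.8 kcal/mol in electronic energy, 50.0 kcal/mol with zero-point energy; the correction is -0.8 kcal/mol. Four in five of 145 counted reactions of the class show a correction from -1.3 kcal/mol to -0.9 kcal/mol, median -1.1 kcal/mol. What to try on a further reaction of the class: take off 1.1 kcal/mol, allow a margin of 0.2 kcal/mol; at least four cases in five stayed inside that. Here: 50.8 kcal/mol less 1.1 kcal/mol leaves 49.7 kcal/mol, against 50.0 kcal/mol computed: 0.3 kcal/mol apart, outside the margin.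

How often such an estimate holds was counted on some computed cases of the class; for further cases it may hold less often.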